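`C/[N+:1]([CH2-:7])=[CH:6]/[C:4](C)=O.c1cc(C[C:9]#[CH:8])co1`

Exam question: follow the reaction of the two molecules drawn below from the reactant end of its path to the product end, and say where its transition state lies and how high it stands.

Two bonds have to form, C6-C8 and C7-C9, and the drawing marks no bond as breaking. The reaction as drawn is `C/[N+:1]([CH2-:7])=[CH:6]/[C:4](C)=O.c1cc(C[C:9]#[CH:8])co1>>C[N:1]1[CH2:7][C:9](Cc2ccoc2)=[CH:8][C@@H:6]1[C:4](C)=O`. As drawn, from left to right, this step is a 1,3-dipolar cycloaddition of an azomethine ylide to an alkyne.

One reactant is `C/[N+:1]([CH2-:7])=[CH:6]/[C:4](C)=O`. N1 carries a formal positive charge and a methyl group, and it is bonded to two further carbon atoms: C7, a methylene end with a formal negative charge, and C6, which bears one hydrogen and the acetyl group through C4. The other reactant is `c1cc(C[C:9]#[CH:8])co1`. Its terminal alkyne carbon is C8, and C9 carries the methylene group that links the triple bond to the furan ring. The product is `C[C:4](=O)[C@H:6]1[CH:8]=[C:9](Cc2ccoc2)[CH2:7][N:1]1C`, which holds a five-membered ring with one nitrogen atom. Read round that ring, N1 is joined to C7, C7 to C9, C9 to C8, C8 to C6 and C6 back to N1. C8-C9 is drawn triple in the alkyne and double in the ring, and N1-C6 is drawn double in the ylide and single in the ring. The acetyl group stays on C6, which is a stereocentre in the product, and the furan ring is drawn alike on both sides.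

Numbers come next, under one convention: unless the sentence names something else, read every energy as electronic energy at B3LYP-D3(BJ)/def2-SVP in the gas phase and every barrier as measured from the complex of the two partners. Likewise, by bond order is meant the Wiberg bond order in the IAO basis, by charge the IAO charge. The path runs in one stage.

Where does the transition state lie? The transition state is reached at 29% of the stretch of the path in which the bonds change. The bonds to look at there are C6-C8 and C7-C9: at 29% of the stretch of the path in which the bonds change, the electronic energy at B3LYP-D3(BJ)/def2-SVP in the gas phase is 9.8 kcal/mol above the complex of the two partners, with C6-C8 at 2.50 Å (bond order 0.21), C7-C9 at 2.28 Å (0.29). In the transition state the acetyl carbonyl group is s-cis to the reacting N1-C6 double bond.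

How high is the climb from the complex? The calculation gives a barrier of 9.8 kcal/mol in electronic energy above the complex of the two partners at B3LYP-D3(BJ)/def2-SVP in the gas phase. Beside it stands a barrier of 11.8 kcal/mol in electronic energy above the complex of the two partners at ωB97M-V/def2-TZVP//B3LYP-D3(BJ)/def2-SVP in the gas phase.

How far have the two forming bonds changed at the transition state? At the transition state the two forming bonds stand, on average, at 24% of their change in bond order; under 40% counts as early and over 60% as late, so it is early; the per cent of the stretch measures something else, the place on the way.

Now C6-C8 and C7-C9 once more: at 99% of the stretch of the path in which the bonds change, the electronic energy at B3LYP-D3(BJ)/def2-SVP in the gas phase is 47.5 kcal/mol below the complex of the two partners, with C6-C8 at 1.61 Å (bond order 0.93), C7-C9 at 1.53 Å (0.98). The path goes on beyond the point at 99% of that stretch: the energy there is still 11.9 kcal/mol above the minimum at the product end of the path. Computed for the step as drawn is a -59.4 kcal/mol reaction energy in electronic energy between the minima at the two ends of the path at B3LYP-D3(BJ)/def2-SVP in the gas phase.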